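How far along its path does the saddle point of this step lie, and where does that put it among steps of its kind?

Good question. Begin with the drawing: `Oc1ccc([C@@H:1]([C:4]#[CH:8])[O:9][CH:2]=[CH2:3])cc1>>Oc1ccc([CH:1]=[C:4]=[CH:8][CH2:3][CH:2]=[O:9])cc1`. Go through the reacting atoms on the left side one at a time. C1 has four different neighbours: one hydrogen, O9, C4 and a benzene ring, and that ring carries a hydroxyl group para to C1. C4 and C8 are the two carbons of a terminal alkyne: C4 is bonded to C1, and C8 carries one hydrogen. O9 links C1 to C2, and C2 and C3 make up a vinyl group, with one hydrogen on C2 and C3 as its methylene end. The benzene ring and the alkyne therefore both sit on C1, the carbon that also holds the ether oxygen.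

As drawn, from left to right, this step is a propargyl Claisen-type [3,3]-sigmatropic rearrangement to an allene.

Now walk along the chain of reacting atoms from the methylene end: C3, C2, O9, C1, C4, C8. The two ends of that chain, C3 and C8, are the atoms that meet, and the new bond C3-C8 forms between them. In the middle of the chain, O9-C1 breaks, which separates the oxygen from the carbon that holds the benzene ring. Four further bonds along the chain change their order as drawn. C2-O9 rises to a double bond, and C3-C2 drops to a single bond. C1-C4 rises to a double bond, and C4-C8 goes from a triple to a double bond.

Read the product from the same atoms. C2 and O9 are now the aldehyde group, with the hydrogen still on C2. C3 is a methylene group standing between C2 and C8. C1, C4 and C8 make up the allene, with C4 at its centre. C1 keeps its hydrogen and its benzene ring, C8 keeps its hydrogen, and the hydroxyl group stays para to C1. The reactant is drawn with a stereo mark at C1, and the product is drawn with none. At the saddle point, the reacting atoms C1, C4, C8, C3, C2 and O9 form a ring of six atoms.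

Energies are electronic, at B3LYP-D3(BJ)/def2-SVP in the gas phase, counted from the minimum at the reactant end of the path; how far a bond has come means the share made of its change in Wiberg bond order between the path's two ends. The step has a barrier of 22.5 kcal/mol and a reaction energy of -28.8 kcal/mol. The saddle point in numbers: C3-C8 2.46 Å (bond order 0.22) and O9-C1 1.92 Å (bond order 0.42). On the mean the two forming and breaking bonds have come 38% of their way at the saddle point; the 120 steps of its class computed alike show a median of 38%, eight of ten between 32% and 41%: this step lies inside that span. Halved at the median of their reaction energies, -24.9 kcal/mol, these steps show a median of 37% at the saddle points of the more downhill half and of 40% in the other half: in this class the bonds have come less far at the saddle points of the more downhill steps; this step is of the more downhill half. Three classes, computed alike and ordered by their median reaction energies, each with that median and, behind it, the median of how far the bonds have come at its saddle points: 46 steps of the kind a 1,3-dipolar cycloaddition of a nitrile ylide to an alkyne: -91.5 kcal/mol, 16%; this step's own class, 120 steps: -24.9 kcal/mol, 38%; 90 steps of the kind a retro-Diels-Alder loss of an alkyne from a 7-oxanorbornadiene to a furan: +11.2 kcal/mol, 60%.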